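`C/[CH:1]=[N+:7](/C)[O-:6].CC(=O)[C:8]#[CH:9]`

Which bonds have to be made, and which broken, among C1, N7, O6, C8 and C9? Read them off the reaction as drawn: `C/[CH:1]=[N+:7](/C)[O-:6].CC(=O)[C:8]#[CH:9]>>CC(=O)[C:8]1=[CH:9][C@@H:1](C)[N:7](C)[O:6]1`. The step drawn here, read from left to right, is a 1,3-dipolar cycloaddition of a nitrone to an alkyne.

Take the left side, and you have two molecules. The nitrone `C/[CH:1]=[N+:7](/C)[O-:6]` carries a methyl group and a hydrogen on C1, which is double-bonded to N7. N7 carries the formal plus charge, a further methyl group and O6, and O6 carries the formal minus charge. The alkyne `CC(=O)[C:8]#[CH:9]` has a triple bond between C8 and C9; C8 bears an acetyl group, and C9 bears a hydrogen. What is new on the right? Two bonds form: C1-C9 joins the carbon of the nitrone to the hydrogen-bearing end of the alkyne, and O6-C8 joins the nitrone oxygen to the acetyl-bearing end. And what is gone? C1-N7 drops to a single bond, and C8-C9 is a double bond on the product side. The product `CC(=O)[C:8]1=[CH:9][C@@H:1](C)[N:7](C)[O:6]1` is a molecule with a five-membered ring and no formal charges. Where does the drawing put a stereocentre? At C1, which bears a hydrogen, a methyl group, N7 and C9, and you see it drawn with one configuration.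

All energies are electronic energies in the gas phase; by reaction energy is meant the difference between the separate, relaxed molecules of the two sides; only the level of the energy changes: the geometries are those of B3LYP-D3(BJ)/def2-SVP. The reaction energy of this step is -52.5 kcal/mol at B3LYP-D3(BJ)/def2-SVP, -44.2 kcal/mol at B3LYP-D3(BJ)/def2-TZVP: the reaction energy shifts by +8.3 kcal/mol. Within the class, over 416 counted steps, the median shift is +7.6 kcal/mol and eight of ten fall between +6.4 kcal/mol and +8.9 kcal/mol; this step is among those counted and lies inside that span. With a further step of this class in hand, add 7.6 kcal/mol to its reaction energy at B3LYP-D3(BJ)/def2-SVP to estimate the one at B3LYP-D3(BJ)/def2-TZVP, usually to within 1.3 kcal/mol, as far as that span reaches from the median; such a margin covers the move from one level to the other and says nothing of the error left at the second. For this step the rule yields -52.5 kcal/mol plus 7.6 kcal/mol, that is -44.9 kcal/mol; the calculation at B3LYP-D3(BJ)/def2-TZVP has -44.2 kcal/mol, 0.7 kcal/mol away, inside the margin.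

How often such an estimate holds was counted on some computed cases of the class; for further cases it may hold less often.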